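Which bonds have to be made and broken in `Fc1ccccc1[C:8]#[N+:4][S-:2].FC(F)[C:7]#[CH:6]>>Fc1ccccc1-[c:8]1[n:4][s:2][cH:6][c:7]1C(F)F`?

As drawn, from left to right, this step is a 1,3-dipolar cycloaddition of a nitrile sulfide to an alkyne.

Two bonds have to be made: C8-C7 and S2-C6. No bond is drawn as breaking outright. Two triple bonds of the reactants become ring bonds of the product: C8-N4 in the first reactant and C7-C6 in the second.

Now take the molecules one at a time. The first reactant, `Fc1ccccc1[C:8]#[N+:4][S-:2]`, has a chain of three reacting atoms, C8, N4 and S2. C8 carries a benzene ring, N4 bears a formal positive charge, and S2, at the end of the chain, bears a formal negative charge. The benzene ring has a fluorine on the carbon next to the one bonded to C8. The second reactant, `[CH:6]#[C:7]C(F)F`, is a terminal alkyne. C6 is its end carbon and carries one hydrogen, while C7 carries a difluoromethyl group. The two new bonds link the ends of the chain, C8 and S2, to the two alkyne carbons.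

The product, `Fc1ccccc1-[c:8]1[n:4][s:2][cH:6][c:7]1C(F)F`, has a five-membered ring made of C8, N4, S2, C6 and C7, and no atom in it bears a formal charge. This ring has the fluorinated benzene ring on C8 and the difluoromethyl group on C7, and the hydrogen on C6 stands beside S2.

Every barrier is taken from the separated molecules; a solvent model enters by single points alone, on the geometries optimised in the gas phase; all barriers rest on electronic energies from B3LYP-D3(BJ)/def2-SVP. For this step a barrier of 3.9 kcal/mol in the gas phase stands beside one of 6.9 kcal/mol in a conductor-like polarizable continuum model of acetonitrile: a change of +3.0 kcal/mol. Looking at all 413 counted steps of this class, this change of medium moves the barrier by +2.5 kcal/mol in the median; +1.9 kcal/mol to +3.8 kcal/mol covers eight of ten steps; this step belongs to those counted and lies within that span. For a further step that belongs to this class, the barrier in the conductor-like model of acetonitrile is estimated as the one in the gas phase plus 2.5 kcal/mol, in most cases within 1.3 kcal/mol, the span's greatest distance from the median; the margin takes up the spread of the shift: how near a continuum model comes to a real solvent is another matter; the margin of this class is larger than half of its median shift (1.3 kcal/mol against 2.5 kcal/mol): in eight of ten counted steps the barrier shifts the same way, by +1.9 kcal/mol at one end and +3.8 kcal/mol at the other. With this step's own numbers the rule reads 3.9 kcal/mol plus 2.5 kcal/mol, or 6.4 kcal/mol, while the conductor-like model of acetonitrile gives 6.9 kcal/mol, so that 0.5 kcal/mol lies between the two, inside the margin; with nothing added the gap would be 3.0 kcal/mol.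

How often such an estimate holds was counted on some computed cases of the class; for further cases it may hold less often.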